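`C[Si](C)(C)[C@@H:8]1[C:3](=O)[CH:7]=[C:2]1C(F)(F)F`

Both molecules are drawn with a four-membered ring that carries a ketone carbonyl. In both, C3 bears the carbonyl oxygen, C2 bears the trifluoromethyl group, and C7 is the ring carbon between them, with a double bond to C2. C8 links C2 and C3 and bears the group that varies: trimethylsilyl in `C[Si](C)(C)[C@@H:8]1[C:3](=O)[CH:7]=[C:2]1C(F)(F)F`, 3-furyl in `O=[C:3]1[CH:7]=[C:2](C(F)(F)F)[C@@H:8]1c1ccoc1`. As drawn, C3-C8 breaks, C3-C7 rises to a double bond, C2-C8 rises to a double bond, and C7-C2 drops to a single bond. The varied group thus sits on an atom that loses a bond to the ring.

What should that group do to the barrier? The forecaster reasoned that the bond from silicon to C8 would donate into the breaking bond and, mistakenly, into the emerging p orbital on C8; a silicon-carbon bond can donate into a p orbital on a neighbouring carbon, but not into one on its own carbon. The forecaster assumed that silicon would also take up electron density from the breaking bond. It judged that these effects should be largest at the twisted transition state. The forecaster thought that the 3-furyl group would conjugate with the developing C2-C8 double bond. It expected that help to be weaker and partly offset by contact with the trifluoromethyl group. The forecaster concluded that the trimethylsilyl member would have the lower barrier, and it guessed the size of the gap as well.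

Unless something else is named, an energy here is an electronic energy at ωB97M-V/def2-TZVP on geometries from B3LYP-D3(BJ)/def2-SVP in the gas phase, and a barrier is counted from the minimum at the reactant end of the path. The blind forecast that the trimethylsilyl member would have the lower barrier does not hold: the barrier in electronic energy above the minimum at the reactant end of the path at ωB97M-V/def2-TZVP//B3LYP-D3(BJ)/def2-SVP in the gas phase for the 3-furyl member, 24.3 kcal/mol, is lower than that for the trimethylsilyl member, 28.9 kcal/mol. As to the size of the gap, the blind forecast of 2.0 kcal/mol for the gap by which the trimethylsilyl member would lie below the other, both barriers taken in electronic energy above the minimum at the reactant end of the path at ωB97M-V/def2-TZVP//B3LYP-D3(BJ)/def2-SVP in the gas phase, came out 6.6 kcal/mol too large. Set side by side, the barrier in electronic energy above the minimum at the reactant end of the path at ωB97M-V/def2-TZVP//B3LYP-D3(BJ)/def2-SVP in the gas phase of the 3-furyl member lies 4.6 kcal/mol below that of the trimethylsilyl member.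

What do the two transition states look like? The varied group stands on C8, and the bond to ask about is C3-C8. The optimised structures have C3-C8 at 2.12 Å at the transition state of the trimethylsilyl member and C3-C8 at 2.09 Å at the transition state of the 3-furyl member.

How far has that bond come? Bond orders are Wiberg bond orders in the IAO basis, at B3LYP-D3(BJ)/def2-SVP. On this count, the share of its change in bond order that C3-C8 has made at the transition state of the trimethylsilyl member, 56%, and that at the transition state of the 3-furyl member, 55%, are about the same. Along the path, the transition state is central in both members.

Where does each step end? The reaction energy in electronic energy between the minima at the two ends of the path at ωB97M-V/def2-TZVP//B3LYP-D3(BJ)/def2-SVP in the gas phase for the 3-furyl member, -3.0 kcal/mol, is lower than that for the trimethylsilyl member, -0.7 kcal/mol.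

One further pair of barriers remains. The calculation also gives the trimethylsilyl member a 25.5 kcal/mol barrier in electronic energy above the minimum at the reactant end of the path at B3LYP-D3(BJ)/def2-SVP in the gas phase for the trimethylsilyl member. The 3-furyl member comes to a 19.6 kcal/mol barrier in electronic energy above the minimum at the reactant end of the path at B3LYP-D3(BJ)/def2-SVP in the gas phase for the 3-furyl member.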